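`CC(C)(C)[N+:2]([B-:8](Cl)(Cl)[CH2:9][CH:7]=[CH2:1])=[CH2:6]>>CC(C)(C)[N:2]([B:8](Cl)Cl)[CH2:6][CH2:1][CH:7]=[CH2:9]`

`COC[N+:2]([B-:8](Cl)(Cl)[CH2:9][CH:7]=[CH2:1])=[CH2:6]>>COC[N:2]([B:8](Cl)Cl)[CH2:6][CH2:1][CH:7]=[CH2:9]`

Taken from left to right as drawn, each of the two reactions is a transfer of the allyl group from boron to the imine carbon within the adduct of an allylborane with an imine, over a ring of six, giving an aminoborane.

The tert-butyl member and the methoxymethyl member share one reacting frame, and the atom labels mean the same in both. On the left-hand side of each stands one molecule with two formal charges. N2 carries the positive charge and a double bond to the methylene carbon C6, and it is bonded to B8. B8 carries the negative charge, two chlorine atoms and an allyl chain, attached through C9, with a double bond between C7 and C1. The right-hand side of each is again one molecule, now free of formal charges. It has a new bond, C1-C6, and so a chain runs from N2 through C6, C1 and C7 to the end carbon C9. The bond C9-B8 is gone, and B8 keeps three bonds: to N2 and to the two chlorine atoms. C1-C7 drops to a single bond, C7-C9 rises to a double bond, and N2-C6 drops to a single bond. The one group that is changed stands on N2, tert-butyl in the tert-butyl member and methoxymethyl in the methoxymethyl member. On both sides it sits directly on N2, an atom whose bonds change.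

Lower means more negative or less positive, and a lower member is named only where the two differ by more than 1.0 kcal/mol; the four numbers rest on the structures optimised at B3LYP-D3(BJ)/def2-SVP, on which the harmonic frequencies are computed at the same level; the four reaction energies are computed at B3LYP-D3(BJ)/def2-SVP for the gas phase; both reaction energies are defined alike: the difference between the reactant and the product, each at its lowest located minimum, with the left-hand side subtracted; each free energy is that of ideal gases at 1 atm and 298.15 K.

In electronic energy, -19.5 kcal/mol is computed as the reaction energy of the tert-butyl member, -23.5 kcal/mol as that of the methoxymethyl member, so that the methoxymethyl member lies 4.0 kcal/mol lower.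

Taken in free energy, the reaction energy is -18.2 kcal/mol in the tert-butyl member's case and -22.4 kcal/mol in the methoxymethyl member's; the difference comes to 4.2 kcal/mol, and the lower value belongs to the methoxymethyl member.

Run the methoxymethyl member's reaction forwards and the tert-butyl member's backwards, on paper: the energy of that exchange is the methoxymethyl member's reaction energy less the tert-butyl member's.

The tert-butyl member's reaction energy shifts by +1.3 kcal/mol between electronic energy and free energy; the methoxymethyl member's shifts by +1.1 kcal/mol; the difference between the two changes by 0.2 kcal/mol, from -4.0 kcal/mol to -4.2 kcal/mol.

From 134 reactions of this class 182 pairs were formed and counted: a pair's difference changes by a median of 0.5 kcal/mol, against 1.7 kcal/mol for a reaction energy alone, both as sizes; in eight pairs out of ten the change is 0.9 kcal/mol or less; for the 102 pairs that can be ranked in electronic energy, the ranking in free energy is the same in 87, reversed in none and too close to call in 15; this pair was itself counted for the class.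

For a pair of the class that was not counted, carry the difference in electronic energy over unchanged; eight times out of ten the difference in free energy lies within 0.9 kcal/mol of that; the ranking is kept in 87 of 102 ranked pairs; a difference changes by 0.5 kcal/mol in the median, a reaction energy on its own shifts by 1.7 kcal/mol: at least twice as much; the accuracy of the harmonic treatment is not what these counts test.

This pair's own difference changes by 0.2 kcal/mol between the two settings, within the rule's 0.9 kcal/mol; and the methoxymethyl member keeps the lower reaction energy from electronic energy to free energy.

How often such an estimate holds was counted on some computed cases of the class; for further cases it may hold less often.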